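`C=C[N:7]=[N+:5]=[N-:8].Fc1cccc([C:2]#[CH:3])c1`

Two bonds have to be made, N7-C3 and N8-C2, and none is drawn as broken, as the reaction shows: `C=C[N:7]=[N+:5]=[N-:8].Fc1cccc([C:2]#[CH:3])c1>>C=C[n:7]1[n:5][n:8][c:2](-c2cccc(F)c2)[cH:3]1`.

The step drawn here, read from left to right, is a 1,3-dipolar cycloaddition of an azide to an alkyne.

What are the two molecules? The first is an azide, a chain of three nitrogens running N7, N5, N8, with a formal positive charge on the central N5 and a formal negative charge on the terminal N8. The second is a terminal alkyne, its triple bond lying between C2 and C3.

What sits at the reacting atoms? N7 carries a vinyl group, and N8 carries no substituent. C3 carries a hydrogen, and C2 carries a phenyl ring with fluorine at the meta position.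

Which end meets which? N7 joins the hydrogen-bearing C3, and N8 joins the aryl-bearing C2.

What does the product look like? It is a triazole, a five-membered ring running N7, N5, N8, C2, C3, in which C3-C2 is no longer a triple bond. The drawing of the product has no formal charges.

A barrier is counted from the separated molecules; nothing was optimised in a solvent model: the gas-phase geometries are kept, and the energy in such a model is computed on them as they are; all barriers rest on electronic energies from B3LYP-D3(BJ)/def2-SVP.

For this step the calculation gives a barrier of 16.6 kcal/mol in a conductor-like polarizable continuum model of acetonitrile and of 15.3 kcal/mol in the SMD (solvation model based on density) continuum model of acetonitrile: the change of model shifts the barrier by -1.3 kcal/mol.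

Among the steps counted for the class, 465 in all, this change of model moves the barrier by -1.1 kcal/mol in the median; -1.3 kcal/mol to -0.8 kcal/mol covers eight of ten steps; this step, itself counted, lies at the lower edge of that span.

If a further step of this class is in question, the estimate of the barrier in the SMD model of acetonitrile is the value in the conductor-like model of acetonitrile less 1.1 kcal/mol; that estimate has a margin of 0.3 kcal/mol (so far does the span reach from its median); that margin is on the change of model alone.

Taking this step as the case, 16.6 kcal/mol less 1.1 kcal/mol is 15.5 kcal/mol, beside 15.3 kcal/mol computed in the SMD model of acetonitrile; the two lie 0.2 kcal/mol apart, inside the margin; the barrier in the conductor-like model of acetonitrile, left as it is, lies 1.3 kcal/mol from the value computed in the SMD model of acetonitrile.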